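Three hydroxyl groups sit on one carbon, and beside them in the drawing stands a three-carbon chain that carries only hydrogens. Partner A is `O[CH:1]([OH:5])[OH:4]`, which bears C1, O4, O5 and H4, and partner B is `[CH3:6][CH2:3][CH3:11]`, which bears C3, C6, H6 and C11. The step as drawn is `O[CH:1]([OH:5])[OH:4].[CH3:6][CH2:3][CH3:11]>>O[CH:1]=[O:4].[CH2:6]=[CH2:3].[CH4:11].[OH2:5]`. C1 holds O4 and O5, with H4 on O4. C3 is bonded to both C6 and C11, and H6 sits on C6. Two bonds form, H4-C11 and O5-H6. Four break: O4-H4, C1-O5, C6-H6 and C3-C11. C1-O4 rises to a double bond, and so does C3-C6. Traced round the bonds that change, the reacting atoms form a ring of eight atoms.

The forecaster reasoned that the transition state would have to pay for stretching a carbon-carbon bond and two bonds to hydrogen at once, and it judged the barrier from that cost. The forecaster thought that hydrogen transfers in such a ring should be the advanced components, because the bond order of a light atom should fall steeply with small displacement. It reasoned that C3-C11 should lag as the costliest motion and stay partly intact. The forecaster guessed a distance for each of these two bonds. It concluded that O4-H4 should be further along than C3-C11.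

Now the transition state itself. The optimised structure has 1.19 Å for H4-C11 and 1.64 Å for O5-H6 and 1.61 Å for O4-H4 and 1.51 Å for C1-O5 and 1.17 Å for C6-H6 and 2.39 Å for C3-C11 at the transition state. The forecast of 1.30 Å for O4-H4 came out 0.31 Å too short. The carbon-carbon cleavage next: the forecast of 2.10 Å for C3-C11 came out 0.29 Å too short. For scale, the calculation has an O4-H4 distance of 0.97 Å at the reactant end of the path and a C3-C11 distance of 1.53 Å.

The charges are IAO charges and the bond orders are of Wiberg's kind, in the IAO basis. How far has each bond come? O4-H4 has covered 80% of the way to its product bond order at the transition state, and C3-C11 has covered 77% of the way to its product bond order. The blind forecast that O4-H4 would be further along than C3-C11 at the transition state does not hold: at the transition state, O4-H4 and C3-C11 are about equally far along. On the carbon that takes H4, H4-C11 has covered 71% of the way to its product bond order at the transition state. At the other hydrogen, O5-H6 has covered 20% of the way to its product bond order, and C6-H6 has covered 28% of the way to its product bond order. The guess that the hydrogen transfers would be ahead of C3-C11 does not hold for H6 either. For the bond that joins O5 to C1, C1-O5 has covered 22% of the way to its product bond order. Along the path C6-H6 lags behind C3-C11. Along the path O4-H4 and H4-C11 change together, and along the path C6-H6 and O5-H6 change together. In the two bonds drawn double in the products, the saddle point has a bond order of 1.28 for C1-O4 at the transition state and a bond order of 1.28 for C3-C6.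

How is the charge shared as C3-C11 comes apart? One end of that bond shows -0.21 e on C3 at the reactant end of the path and -0.02 e on C3 at the transition state. The other end shows -0.38 e on C11 at the reactant end of the path and -0.54 e on C11 at the transition state.

Where does this structure lie between the two ends? On average the several forming and breaking bonds stand at 50% of their change in bond order, and the transition state is central. The path has a single stage.

That leaves the energy. Unless something else is named, an energy here is an electronic energy at B3LYP-D3(BJ)/def2-SVP in the gas phase, and a barrier is counted from the complex of the two partners. For the climb to the saddle point, the calculation gives a barrier in electronic energy above the complex of the two partners at B3LYP-D3(BJ)/def2-SVP in the gas phase that comes to 98.4 kcal/mol. The blind forecast of 95.0 kcal/mol for the barrier in electronic energy above the complex of the two partners at B3LYP-D3(BJ)/def2-SVP in the gas phase came out 3.4 kcal/mol too low. The step closes with a reaction energy of 18.5 kcal/mol in electronic energy between the minima at the two ends of the path at B3LYP-D3(BJ)/def2-SVP in the gas phase.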